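`C=C[C:5](=O)[CH2:7][CH:9](C)C`

Four atoms, C5, C7, C9 and H9, make up the ring in which the bonds change at the saddle point of this step: `C=C[C:5](=O)[CH2:7][CH:9](C)C>>C[C:9](C)=[CH2:7].C=C[CH:5]=O`. A class here gathers steps in which the same bonds change; in this step a carbon-hydrogen bond forms, a carbon-carbon bond breaks, a carbon-hydrogen bond breaks and a carbon-carbon single bond becomes a double bond; its fellow members are steps that start from one molecule, from two public data sets, recomputed here. Of a structure only the changing bonds, and which of them have an atom in common, decide on membership; 10 non-hydrogen atoms is the largest member's size.

The reactant `C=C[C:5](=O)[CH2:7][CH:9](C)C` is isobutyl vinyl ketone, a single open chain. Its carbonyl carbon C5 carries the oxygen, a vinyl group and the methylene carbon C7. C7 bears two hydrogens and links C5 to C9, a tertiary carbon with two methyl groups and one hydrogen, H9. Along the chain H9 and C5 stand three bonds apart, with C9 and C7 between them. H9 is common to two of the changing bonds: C9-H9 breaks and C5-H9 forms. C7 is common to the other two: C7-C5 breaks and C9-C7 rises to a double bond. The chain is cut at C7-C5, and one molecule gives two. The seven carbons of the reactant divide into four in isobutene, `[CH2:7]=[C:9](C)C`, an alkene with C7 as its methylene end, and three in acrolein, `C=CC=O`, an aldehyde whose aldehyde hydrogen is H9.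

The two barriers told here count from the minimum at the reactant end of the path; in this class one molecule passes through the saddle point; all at B3LYP-D3(BJ)/def2-SVP, geometries and harmonic frequencies too, as an ideal gas at 298.15 K and 1 atm. To the electronic barrier are added the changes in zero-point energy and thermal enthalpy and the entropy term, which is minus the temperature times the change in entropy. The electronic barrier of this step, 73.2 kcal/mol, becomes 70.6 kcal/mol in free energy: the correction amounts to -2.6 kcal/mol. 270 steps counted for the class: a median correction of -3.1 kcal/mol, four in five between -6.1 kcal/mol and -2.0 kcal/mol; this step's correction lies inside that range. With only the electronic barrier of a further step in hand: take off 3.1 kcal/mol, keep 3.0 kcal/mol as margin; at least four of five counted steps lay inside. Tried on this step: 73.2 kcal/mol with 3.1 kcal/mol taken off comes to 70.1 kcal/mol; the calculation gives 70.6 kcal/mol: 0.5 kcal/mol off, inside the margin.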